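Where on its path does the saddle point of the step `COC(=O)[C@@:2]12[C@@H]([Se]C)C[C@@H:4]([CH:6]=[CH:3]1)[O:7][C:1]2=O>>COC(=O)[C:2]1=[CH:3][CH:6]=[CH:4]C[C@@H]1[Se]C.O=[C:1]=[O:7]` lie, and where does that place it among the steps of its class? Nothing new has to be made between atoms that stand apart in the reactant; the bonds that have to break are C2-C1 and C4-O7. Breaking these two frees the carbonyl carbon C1, its oxygen and the ring oxygen O7 as one molecule of carbon dioxide, and what remains is a single six-membered carbocycle. As drawn, from left to right, this step is a retro-Diels-Alder loss of carbon dioxide from the bicyclic adduct of a 2-pyrone and an alkene.

The reactant `COC(=O)[C@:2]12[CH:3]=[CH:6][C@H:4](C[C@@H]1[Se]C)[O:7][C:1]2=O` is a bridged bicycle with C2 and C4 as its bridgeheads. Three bridges of two atoms each join them: the alkene carbons C3 and C6, the lactone unit of C1 and O7, and a saturated pair of carbons, a methylene and a carbon that bears a methylseleno group. C2 carries no hydrogen. Its four neighbours are C1, C3, the carbonyl carbon of a methyl ester group and the ring carbon that holds the methylseleno group. The ester group therefore stands directly on a reacting atom, and the selenium group stands one atom away from it. C4 carries one hydrogen, and its neighbours are O7, C6 and the methylene carbon. C3 and C6 carry one hydrogen each.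

Now the changes that the drawing demands of the remaining atoms. In the ring of `COC(=O)[C:2]1=[CH:3][CH:6]=[CH:4]C[C@@H]1[Se]C`, C2-C3 rises to a double bond and C6-C4 rises to a double bond, while C3-C6 drops to a single bond. The two new double bonds are joined through C3-C6. In `O=[C:1]=[O:7]`, O7-C1 rises to a double bond, beside the carbonyl bond that C1 already has. The ring of the product keeps the ester group on C2, and the neighbouring saturated carbon keeps its methylseleno group and its hydrogen. The methylene carbon stands between that carbon and C4.

Counted from the minimum at the reactant end of the path, the energies are electronic, at B3LYP-D3(BJ)/def2-SVP in the gas phase; how far a bond has come is measured by the share made of its change in Wiberg bond order from end to end of the path. The step has a barrier of 28.3 kcal/mol and a reaction energy of -16.9 kcal/mol. The saddle point has C2-C1 at 1.86 Å (bond order 0.53) and C4-O7 at 2.10 Å (bond order 0.30). There the two breaking bonds have come 54% of their way on the mean; in its class, 246 steps computed alike, the median is 54% and eight of ten lie between 53% and 55%: this step lies at that median. Of these steps the half with a reaction energy of -9.5 kcal/mol or under has its saddle points at a median of 54%, the other half at 54%: within a point of each other: in this class the two halves do not part; this step is of the more downhill half. Three classes, computed alike and ordered by their median reaction energies, each with that median and, behind it, the median of how far the bonds have come at its saddle points: a transfer of two hydrogens from a dihydroarene to an alkene, drawn as one step, 33 steps: -39.0 kcal/mol, 40%; this step's class, 246 steps: -9.5 kcal/mol, 54%; a 1,3-silyl shift of an allylsilane, 181 steps: +4.2 kcal/mol, 51%. Of every 100 steps of this step's class 0 have the bond in C2-C1's place further along at the saddle point, 100 the one in C4-O7's place, and in 0 the two are level or no call can be made; in this step C4-O7 is the further along. In this step's class the bonds have come within one point of the class's median in eight of ten or more of the steps: so much to allow for on a next step of the class. On the same geometries the more reliable ωB97M-V/def2-TZVP gives this step a barrier of 35.6 kcal/mol and a reaction energy of -11.4 kcal/mol.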